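Start with what sits on the reacting carbons. In the open-chain reactant `C/[C:4]([CH:1]=[C:5](O)O)=[CH:3]\N`, C5 is one end of a four-carbon chain and carries two hydroxyl groups. C3 is the other end and carries an amino group. Between them lie C1, which bears only hydrogen, and C4, which bears a methyl group. As drawn, there is a double bond between C5 and C1, a single bond between C1 and C4, and a double bond between C4 and C3. The product `C[C:4]1=[CH:1][C:5](O)(O)[CH:3]1N` is a four-membered ring built from these same four carbons.

The bookkeeping is short. C5-C3 forms and closes the ring. C5-C1 drops to a single bond, C4-C1 rises to a double bond, and C4-C3 drops to a single bond. Both hydroxyl groups and the amino group end up on saturated ring carbons that are direct neighbours.

From the structures alone, the forecaster pictured a ring closure of a diene with a lone transition state, and it expected the path to run as one continuous event with no intermediate. The forecaster reasoned that the lone pairs on oxygen and nitrogen are conjugated into the diene, and that closing the ring would destroy this conjugation. The closure should therefore be harder than that of the unsubstituted parent and should cost energy overall. The forecaster concluded that a transition state on such a path should look like the product, with the two ends already close. For the height it expected the parent's cost plus an extra charge from the substituents.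

Two conventions are needed for walking the path. For the bonding, by bond order is meant the Wiberg bond order in the IAO basis. For the energies, what follows is electronic energy at B3LYP-D3(BJ)/def2-SVP in the gas phase wherever nothing else is named, with each barrier counted from the minimum at the reactant end of the path.

The thing to watch is the gap between the two chain ends. On the way up, 25% into the stretch of the path in which the bonds change, the electronic energy at B3LYP-D3(BJ)/def2-SVP in the gas phase stands at 35.2 kcal/mol above the minimum at the reactant end of the path; C5-C3 is 2.37 Å long (bond order 0.19).

Where does the top of the hill lie? The calculation says that the transition state comes at 44% of the stretch of the path in which the bonds change. On the position of the saddle point: the blind forecast that the transition state would be late does not hold: judged by how far the bond changes have come, the transition state is central.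

How high is it? At the saddle point the calculation gives a barrier in electronic energy above the minimum at the reactant end of the path at B3LYP-D3(BJ)/def2-SVP in the gas phase that comes to 40.8 kcal/mol. A second functional on the same geometries gives a barrier in electronic energy above the minimum at the reactant end of the path at ωB97M-V/def2-TZVP//B3LYP-D3(BJ)/def2-SVP in the gas phase that comes to 40.6 kcal/mol. On the height: the blind forecast of 42.0 kcal/mol for the barrier in electronic energy above the minimum at the reactant end of the path at B3LYP-D3(BJ)/def2-SVP in the gas phase was 1.2 kcal/mol too high, which counts as a hit.

Beyond the top, look again at the same two carbons, now on the product side. There, 74% into the stretch of the path in which the bonds change, the electronic energy at B3LYP-D3(BJ)/def2-SVP in the gas phase stands at 30.6 kcal/mol above the minimum at the reactant end of the path; C5-C3 is 1.80 Å long (bond order 0.77).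

What remains is the question of how the bond changes are spread along the way. On the shape of the path: the blind forecast that the path would run in one stage holds: along the path the bonds change in one stage.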